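`C[C:5](=[O:4])[N:2](C)[Si:6](C)(C)c1ccoc1>>C/[C:5]([O:4][Si:6](C)(C)c1ccoc1)=[N:2]\C`

`C[C:5](=[O:4])[N:2](C)[Si:6](C)(C)c1ccco1>>C/[C:5]([O:4][Si:6](C)(C)c1ccco1)=[N:2]\C`

Taken from left to right as drawn, the one reaction is a 1,3-shift of a silyl group from nitrogen to oxygen and so is the other.

Same in both members: a methyl group on N2, a methyl group on C5, two methyl groups on Si6. On the left-hand side of the 3-furyl member and of the 2-furyl member alike, N2 is an amide nitrogen, bonded to C5, its methyl group and Si6, and C5 carries a double bond to O4. The right-hand side of each is an isomer of its left-hand side: Si6 is bonded to O4, O4 to C5, and C5 to N2 by a double bond. Comparing the two sides, Si6-O4 is the new bond and Si6-N2 is lost. C5-O4 drops to a single bond, and N2-C5 rises to a double bond. The one group that differs is the furyl ring on Si6, a five-membered ring with one oxygen. In the 3-furyl member, Si6 is bonded to a ring carbon with one carbon between it and the ring oxygen. In the 2-furyl member, Si6 is bonded to the ring carbon right next to the ring oxygen. On both sides of each reaction, the ring stands directly on Si6, an atom whose bonds change.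

The four numbers rest on the structures optimised at B3LYP-D3(BJ)/def2-SVP, on which the harmonic frequencies are computed at the same level; a reaction energy is, for both members, the difference between the reactant and the product, each at its lowest located minimum, left-hand side subtracted from right-hand side; lower means more negative or less positive, and a lower member is named only where the two differ by more than 1.0 kcal/mol; the reaction energies compared come from the single level B3LYP-D3(BJ)/def2-SVP, for the gas phase; a molecule's zero-point-corrected energy takes in, beside the electronic energy, the energy that its harmonic vibrations keep at absolute zero. For the reaction energy in electronic energy the calculation returns 4.6 kcal/mol for the 3-furyl member and 5.8 kcal/mol for the 2-furyl member: a difference of 1.2 kcal/mol, and the 3-furyl member lies lower. In the zero-point-corrected energy, 4.0 kcal/mol is computed as the reaction energy of the 3-furyl member, 5.2 kcal/mol as that of the 2-furyl member; the difference comes to 1.2 kcal/mol, and the lower value belongs to the 3-furyl member. Run the 2-furyl member's reaction forwards and the 3-furyl member's backwards, on paper: the energy of that exchange is the 2-furyl member's reaction energy less the 3-furyl member's. The shifts from electronic energy to the zero-point-corrected energy are -0.6 kcal/mol (the 3-furyl member) and -0.6 kcal/mol (the 2-furyl member): the difference stays at +1.2 kcal/mol, the same to the tenth. Within the class (216 counted pairs from 160 reactions), a reaction energy shifts by 0.4 kcal/mol in the median, a difference by 0.2 kcal/mol (sizes only); eight in ten differences change by 0.3 kcal/mol at most; of 95 pairs with a lower member in electronic energy, that member is still the lower in the zero-point-corrected energy in 87, the other one in none, and the call is too close in 8; this pair is part of that count. If a further pair from the class is to be judged, estimate the difference in the zero-point-corrected energy by the one in electronic energy; eight times out of ten the two lie within 0.3 kcal/mol; in 87 of the 95 ranked pairs the lower member stays the same; single reaction energies are shifted at least twice as much, 0.4 kcal/mol against 0.2 kcal/mol in the median; whether the harmonic treatment is right in itself, these counts do not say. In this pair the difference is the same to the tenth at both settings, within the rule's 0.3 kcal/mol; the 3-furyl member stays the lower member, in electronic energy and in the zero-point-corrected energy.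

How often such an estimate holds was counted on some computed cases of the class; for further cases it may hold less often.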